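In `COC(=O)C[C:5]#[N+:6][S-:3].CC(=O)[C:1]#[CH:2]>>COC(=O)C[c:5]1[n:6][s:3][c:1](C(C)=O)[cH:2]1`, C5 carries a methylene group, and that methylene carries a methyl ester group; C1 carries an acetyl group, and C2 carries one hydrogen. The step drawn here, read from left to right, is a 1,3-dipolar cycloaddition of a nitrile sulfide to an alkyne.

What does each molecule bring? The nitrile sulfide offers a chain of three reacting atoms: C5, N6 and S3. C5 is triply bonded to N6, and N6 is singly bonded to S3. As drawn, N6 bears a positive formal charge and S3 a negative one, so the molecule is neutral overall. S3 stands at the end of the chain and carries no substituent. The alkyne offers two reacting atoms, C1 and C2, joined by a triple bond. The carbonyl carbon of the acetyl group stands directly on C1, and C2 is the terminal carbon.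

Which atoms meet? The two ends of the chain bond to the two alkyne carbons, C5 to C2 and S3 to C1. C5-C2 forms and S3-C1 forms, so two new bonds arise in the same step.

What becomes of the two triple bonds? Neither remains a triple bond: C5-N6 and C2-C1 both become ring bonds, and the order of each goes down. No bond breaks.

What is new in the product? `COC(=O)C[c:5]1[cH:2][c:1](C(C)=O)[s:3][n:6]1` holds a five-membered ring of C5, N6, S3, C1 and C2, and it carries no formal charges. C1 now bears S3 and the acetyl group, while C5 bears C2 and the methylene group with its ester.

Both barriers are electronic energies in the gas phase, counted from the complex of the two partners, on geometries from B3LYP-D3(BJ)/def2-SVP. The two molecules first bind to a complex that lies 11.2 kcal/mol below them at B3LYP-D3(BJ)/def2-SVP; from the separated molecules the saddle point stands at 0.6 kcal/mol: the barriers here count from the complex, where the climb starts. One caution: in a basis of this size each partner borrows the other's basis functions once the two are close, which lowers the complex and the transition state by a few kcal/mol against the separated molecules (basis-set superposition).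

-0.1 kcal/mol: by so much this step's barrier moves from B3LYP-D3(BJ)/def2-SVP, 11.8 kcal/mol, to B3LYP-D3(BJ)/def2-TZVP, 11.7 kcal/mol. The 363 steps of its class computed alike show +0.5 kcal/mol in the median for that change, eight of ten between -0.4 kcal/mol and +1.0 kcal/mol: this step lies inside that span. Between B3LYP-D3(BJ)/def2-SVP and B3LYP-D3(BJ)/def2-TZVP the class's median move is small, +0.5 kcal/mol: on a next step of this class computed alike it is the allowance that counts: 0.9 kcal/mol around the barrier at B3LYP-D3(BJ)/def2-SVP with the median added, as in eight of ten or more of these steps. On this step itself 11.8 kcal/mol with the median added gives 12.3 kcal/mol, 0.6 kcal/mol from the 11.7 kcal/mol at B3LYP-D3(BJ)/def2-TZVP: within that allowance; with nothing added the two barriers lie 0.1 kcal/mol apart; this step is one of the 363 steps counted.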